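`[CH3:8][OH:5].N#Cc1cccc([C:3](C(F)(F)F)=[O:9])c1>>[CH2:8]=[O:5].N#Cc1cccc([C@@H:3](C(F)(F)F)[OH:9])c1`

`[CH3:8][OH:5].FC(F)(F)[C:3](C1OCCO1)=[O:9]>>[CH2:8]=[O:5].FC(F)(F)[C@H:3](C1OCCO1)[OH:9]`

The two reactions drawn here belong to one class: read from left to right, each is an uncatalysed transfer of two hydrogens from an alcohol to a carbonyl group.

In both reactions the alcohol is methanol, with C8 as its carbon, O5 as its oxygen, H8 on the carbon and H5 on the oxygen. In both, the carbonyl partner is a trifluoromethyl ketone whose carbonyl carbon is C3 and whose carbonyl oxygen is O9. The bond changes are common to the two members. H8 passes from C8 to C3: H8-C8 breaks and H8-C3 forms. H5 passes from O5 to O9: O5-H5 breaks and H5-O9 forms. C8-O5 rises to a double bond, and C3-O9 drops to a single bond. The trifluoromethyl group stays on C3 throughout. The one group that is changed is the remaining substituent on C3. In the 3-cyanophenyl member it is a benzene ring, bonded to C3 through one ring carbon and bearing a cyano group meta to that carbon. In the 1,3-dioxolan-2-yl member it is a five-membered ring of three carbons and two oxygens, bonded to C3 through the ring carbon between the two oxygens. In each member this group stands directly on C3, an atom that gains a bond, and no bond within it is among those that form or break. Methanol gives formaldehyde, made up of C8, O5 and two remaining hydrogens. The ketone gives a secondary alcohol, in which C3 carries the former H8, the hydroxyl group of O9 and the former H5, the trifluoromethyl group and the changed group.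

The level B3LYP-D3(BJ)/def2-SVP and the gas phase apply to every barrier here; a gap is called only where it is larger than 1.0 kcal/mol; the zero of both barriers is the separated molecules; the geometries come from B3LYP-D3(BJ)/def2-SVP for both kinds of energy, the harmonic frequencies from the same level; for the free energies every molecule counts as an ideal gas at 1 atm and 298.15 K; the free energy, unlike the electronic energy, counts that two separate molecules give up free motion to reach one saddle point. The 3-cyanophenyl member comes to a barrier of 20.5 kcal/mol in electronic energy, the 1,3-dioxolan-2-yl member to one of 13.8 kcal/mol, a gap of 6.7 kcal/mol with the 1,3-dioxolan-2-yl member as the lower. In free energy, the 3-cyanophenyl member has a barrier of 29.5 kcal/mol and the 1,3-dioxolan-2-yl member one of 23.7 kcal/mol; the 1,3-dioxolan-2-yl member's is the lower by 5.8 kcal/mol. The barriers move by +9.0 kcal/mol for the 3-cyanophenyl member and by +9.9 kcal/mol for the 1,3-dioxolan-2-yl member between electronic energy and free energy; the gap, the 1,3-dioxolan-2-yl member's barrier less the 3-cyanophenyl member's, goes from -6.7 kcal/mol to -5.8 kcal/mol: a move of 0.9 kcal/mol. For the 251 pairs counted in this class, which 227 reactions make up, the sizes of the moves have these medians: 9.8 kcal/mol for a barrier, 0.5 kcal/mol for a gap; for eight of ten gaps the move is 0.9 kcal/mol or less; counted over the 135 pairs whose gap is called in electronic energy: the same order in free energy in 109, the other order in none, too close to call in 26; the count takes in this pair too. Should a further pair of this class come up, the gap in free energy is usually found within 0.9 kcal/mol of the gap in electronic energy; against a gap's 0.5 kcal/mol, a barrier's own median move is 9.8 kcal/mol: twice as much or more; the 0.9 kcal/mol comes from the spread of the gaps' moves and says nothing of the error of the harmonic treatment. With 0.9 kcal/mol, the move of this pair's gap lies within the allowance of 0.9 kcal/mol; the order of the two holds, with the 1,3-dioxolan-2-yl member the lower in electronic energy as in free energy.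

How often such an estimate holds was counted on some computed cases of the class; for further cases it may hold less often.

On the same geometries the more reliable ωB97M-V/def2-TZVP gives electronic barriers of 29.6 kcal/mol for the 3-cyanophenyl member and 23.6 kcal/mol for the 1,3-dioxolan-2-yl member.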